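Start with the groups on the reacting atoms in `O[CH:8]=[O:6].C[C:1](N)=[CH2:9]>>C[C@:1]1(N)[O:6][C@@H:8](O)[CH2:9]1`: in formic acid the carbonyl carbon C8 carries a hydroxyl group and one hydrogen, with the carbonyl oxygen O6 as its double-bond partner, and in the enamine the alkene carbon C1 carries a methyl group and an amino group, with a plain methylene end, C9, as its double-bond partner. In this step a carbon-carbon bond forms, a carbon-oxygen bond forms, a carbon-carbon double bond becomes a single bond and a carbon-oxygen double bond becomes a single bond; the steps of its class, steps that start from two molecules, taken from a public data set and computed anew, all share this pattern of bonds between the same elements. For the class it counts which bonds change and which of them share an atom, nothing else in the molecules; no member has more than 10 non-hydrogen atoms. For a chemist at the drawing board this is an addition of one molecule to the other: every atom of formic acid and of the enamine ends up in a single product. The methylene end of the enamine bonds to the carbonyl carbon, so C9-C8 forms. The amino-bearing carbon bonds to the carbonyl oxygen, so C1-O6 forms. C1-C9 drops to a single bond, and C8-O6 drops to a single bond. The product `C[C@@:1]1(N)[CH2:9][C@H:8](O)[O:6]1` is an oxetane, a saturated four-membered ring made of C1, O6, C8 and C9. In it C1 bears the ring oxygen beside its methyl and amino groups, C8 bears the ring oxygen beside its hydroxyl group, and C9 is a ring methylene. The geometries come from B3LYP-D3(BJ)/def2-SVP; the barriers, electronic energies in the gas phase, count from the separated molecules. -1.4 kcal/mol: by so much this step's barrier moves from M06-2X/def2-TZVP, 33.3 kcal/mol, to ωB97M-V/def2-TZVP, 31.9 kcal/mol. That move has a median of -1.5 kcal/mol in its class (193 steps computed alike) and runs from -2.3 kcal/mol to -0.9 kcal/mol in eight of ten: this step lies inside that span. An estimate for a next step of the class computed alike: its barrier at M06-2X/def2-TZVP and the class's median on top, 0.8 kcal/mol either way, for the barrier at ωB97M-V/def2-TZVP; eight of ten or more of the counted steps bear that out. This step's own barriers, 33.3 kcal/mol at M06-2X/def2-TZVP and 31.9 kcal/mol at ωB97M-V/def2-TZVP, differ by 1.4 kcal/mol; the sum with the median, 31.8 kcal/mol, is 0.1 kcal/mol off, within the allowance. This step belongs to the 193 steps counted.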